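The ring in which the bonds change can be read from the reaction as drawn, `O=C[C:4](C=O)=[S+:6][O-:1].FC(F)(F)[C:3]#[CH:2]>>O=C[C:4]1(C=O)[S:6][O:1][C:3](C(F)(F)F)=[CH:2]1`: it has five atoms, C4, S6 and O1 on the one side, C3 and C2 on the other. As drawn, from left to right, this step is a 1,3-dipolar cycloaddition of a sulfine (a thiocarbonyl oxide) to an alkyne.

In the sulfine, C4 bears two formyl groups and is double-bonded to S6, and S6 bears O1; the drawing puts a formal positive charge on S6 and a formal negative charge on O1. In the alkyne, C3 bears the trifluoromethyl group, C2 bears a hydrogen, and the two carbons share a triple bond. Two bonds form: C4-C2 and O1-C3. With them the ring closes, S6 stays bonded to both C4 and O1, and the formal charges are gone from the drawing. C4-S6 drops to a single bond. C2-C3 is triple on the left and double on the right.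

One saddle point lies between these two ends, and the barrier over it can be quoted as several numbers. How high is it? From which starting point is it counted? How far does the figure move when the structures stay as they are and the energy is taken at another level?

Throughout, energies are given in electronic energy at ωB97M-V/def2-TZVP//B3LYP-D3(BJ)/def2-SVP in the gas phase and a barrier is counted from the separated molecules, unless something else is named. The step has a barrier that comes to 21.0 kcal/mol in electronic energy above the separated molecules at ωB97M-V/def2-TZVP//B3LYP-D3(BJ)/def2-SVP in the gas phase.

That count begins with the two molecules apart. The two partners also form a complex, and this minimum at the reactant end of the path is a starting point of its own. The same saddle point carries a barrier that comes to 24.2 kcal/mol in electronic energy above the complex of the two partners at ωB97M-V/def2-TZVP//B3LYP-D3(BJ)/def2-SVP in the gas phase.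

The level of the optimisation has its own gap between the two zeros. Counted from the complex of the two partners the barrier in electronic energy at B3LYP-D3(BJ)/def2-SVP in the gas phase is 5.5 kcal/mol higher than counted from the separated molecules. Keep basis-set superposition in mind: with a double-zeta basis, partners that sit close use each other's basis functions, so the complex and the saddle point both come out a few kcal/mol too low relative to the separated molecules.

Now the structures stay fixed and only the energy evaluation changes. With the saddle point and the minima on both sides kept as optimised at B3LYP-D3(BJ)/def2-SVP, the barrier in electronic energy above the separated molecules in the gas phase comes to 11.7 kcal/mol at B3LYP-D3(BJ)/def2-SVP, 18.5 kcal/mol at B3LYP/6-31G(d), 21.2 kcal/mol at M06-2X/def2-TZVP, 16.7 kcal/mol at ωB97X-D/def2-SVP and 21.0 kcal/mol at ωB97M-V/def2-TZVP.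

Each of these values can also be set beside the one from the geometries' own level, as a shift. Set against B3LYP-D3(BJ)/def2-SVP, B3LYP/6-31G(d)//B3LYP-D3(BJ)/def2-SVP raises the barrier, counted from the separated molecules, by 6.8 kcal/mol; both barriers are in electronic energy in the gas phase. In the same way, set against B3LYP-D3(BJ)/def2-SVP, ωB97X-D/def2-SVP//B3LYP-D3(BJ)/def2-SVP raises the barrier, counted from the separated molecules, by 5.0 kcal/mol; both barriers are in electronic energy in the gas phase. Likewise, set against B3LYP-D3(BJ)/def2-SVP, M06-2X/def2-TZVP//B3LYP-D3(BJ)/def2-SVP raises the barrier, counted from the separated molecules, by 9.5 kcal/mol; both barriers are in electronic energy in the gas phase.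

Where does the step lead? It leads to the five-membered ring of `O=C[C:4]1(C=O)[CH:2]=[C:3](C(F)(F)F)[O:1][S:6]1`, with C2 bonded to C4 and C3 bonded to O1.

The step has a reaction energy of -48.9 kcal/mol in electronic energy between the minima at the two ends of the path at ωB97M-V/def2-TZVP//B3LYP-D3(BJ)/def2-SVP in the gas phase. The same step has a reaction energy of -54.7 kcal/mol in electronic energy between the minima at the two ends of the path at B3LYP-D3(BJ)/def2-SVP in the gas phase.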